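Look at what sits on the reacting atoms of the two molecules, `CC(=O)[CH:8]=[N+:5]=[N-:7]` and `CC/[CH:3]=[CH:2]/C`. C8 carries an acetyl group and one hydrogen, and it is joined to N5, which is joined to the terminal N7. In the alkene, C2 carries a methyl group and C3 an ethyl group, and the two stand trans across the double bond.

What can happen, then? C8 and N7 each bond to one alkene carbon, and the reacting atoms form a ring of five. Which ends pair up? On paths 2 and 1, C8-C2 forms and N7-C3 forms. On paths 4 and 3, C8-C3 forms and N7-C2 forms. In all four, C2-C3 drops to a single bond and C8-N5 drops to a single bond. Written out for path 2, you have `CC(=O)[CH:8]=[N+:5]=[N-:7].CC/[CH:3]=[CH:2]/C>>CC[C@H:3]1[N:7]=[N:5][C@@H:8](C(C)=O)[C@@H:2]1C`. Each pair of paths makes the same bonds, and you tell its members apart by their products: path 2 gives `CC[C@H]1N=N[C@@H](C(C)=O)[C@@H]1C` and path 1 gives `CC[C@H]1N=N[C@H](C(C)=O)[C@@H]1C`, while path 4 gives `CC[C@H]1[C@@H](C(C)=O)N=N[C@@H]1C` and path 3 gives `CC[C@H]1[C@H](C)N=N[C@@H]1C(C)=O`. In all four transition states, the acetyl carbonyl group is s-trans to the reacting C8-N5 double bond.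

What order of barriers would you read off these drawings? From the structures one would expect the acetyl group on C8 to press on whatever substituent stands on the alkene carbon that C8 bonds to. The forecaster reasoned that the cleanest arrangement would put the acetyl group anti to that neighbour. The forecaster expected that path 2 would have the lowest barrier, with the acetyl group anti to the adjacent methyl group and the ethyl group remote. The forecaster reasoned that path 3 would come next, with the acetyl group anti to the adjacent ethyl group and a slight cost for bonding C8 to the ethyl-bearing carbon. The forecaster thought that path 1 would come third, with the acetyl group syn to the adjacent methyl group. The forecaster judged that path 4 would have the highest barrier, with the acetyl group syn to the adjacent ethyl group.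

What follows is electronic energy at ωB97M-V/def2-TZVP on geometries from B3LYP-D3(BJ)/def2-SVP in the gas phase wherever nothing else is named, with each barrier counted from the separated molecules. Turning to the four barriers: the blind forecast that the barriers would rise in the order path 2, path 3, path 1 and path 4 stays open: the calculation does not settle it: in rising order of the barrier in electronic energy above the separated molecules at ωB97M-V/def2-TZVP//B3LYP-D3(BJ)/def2-SVP in the gas phase: path 3, 20.1 kcal/mol, and path 2, 20.3 kcal/mol, and path 4, 20.6 kcal/mol, and path 1, 20.8 kcal/mol, about the same.

Set paths 2 and 3 side by side: the barrier in electronic energy above the separated molecules at ωB97M-V/def2-TZVP//B3LYP-D3(BJ)/def2-SVP in the gas phase of path 2 and that of path 3 lie 0.2 kcal/mol apart, which counts as about the same. Path 3 and path 2 lie too close to name a winner. And the other two paths? The barrier in electronic energy above the separated molecules at ωB97M-V/def2-TZVP//B3LYP-D3(BJ)/def2-SVP in the gas phase of path 3 and that of path 4 lie 0.5 kcal/mol apart, which counts as about the same, and the barrier in electronic energy above the separated molecules at ωB97M-V/def2-TZVP//B3LYP-D3(BJ)/def2-SVP in the gas phase of path 3 and that of path 1 lie 0.7 kcal/mol apart, which counts as about the same. Across the series you have a range of 0.7 kcal/mol between the lowest and the highest value of the barrier in electronic energy above the separated molecules at ωB97M-V/def2-TZVP//B3LYP-D3(BJ)/def2-SVP in the gas phase in the series.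

Now the transition states. Bond orders are Wiberg bond orders in the IAO basis, at B3LYP-D3(BJ)/def2-SVP. The transition state is early in all four paths. On path 2, watch C8-C2 and N7-C3: C8-C2 has covered 35% of the way to its product bond order at the transition state of path 2, and N7-C3 has covered 35% of the way to its product bond order. At the transition state of path 2, N7-C3 and C8-C2 are about equally far along, which comes with a synchronicity of 1.00 at the transition state of path 2. What about path 1, with its C8-C2 and N7-C3? C8-C2 has covered 36% of the way to its product bond order at the transition state of path 1, and N7-C3 has covered 37% of the way to its product bond order. At the transition state of path 1, N7-C3 and C8-C2 are about equally far along, alongside a synchronicity of 0.99 at the transition state of path 1.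

Paths 3 and 4 have C8-C3 and N7-C2 to watch. For path 3, the two forming bonds have made 35% of their change in bond order on average at the transition state of path 3. C8-C3 and N7-C2 are about equally far along at the transition state of path 3, which comes with a synchronicity of 1.00 at the transition state of path 3. For path 4, the two forming bonds have made 36% of their change in bond order on average at the transition state of path 4. At the transition state of path 4, N7-C2 and C8-C3 are about equally far along, alongside a synchronicity of 1.00 at the transition state of path 4.

And the products? In rising order of the reaction energy in electronic energy between the separate, relaxed molecules of the two sides at ωB97M-V/def2-TZVP//B3LYP-D3(BJ)/def2-SVP in the gas phase: path 3, -33.9 kcal/mol, and path 2, -33.6 kcal/mol, about the same; path 1, -31.7 kcal/mol, and path 4, -31.3 kcal/mol, about the same.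

Now the four barriers once more, from the functional that built the geometries. Path 2 has a barrier of 16.2 kcal/mol in electronic energy above the separated molecules at B3LYP-D3(BJ)/def2-SVP in the gas phase on path 2. Path 3 has a barrier of 16.0 kcal/mol in electronic energy above the separated molecules at B3LYP-D3(BJ)/def2-SVP in the gas phase on path 3. Path 4 has a barrier of 16.4 kcal/mol in electronic energy above the separated molecules at B3LYP-D3(BJ)/def2-SVP in the gas phase on path 4. Path 1 has a barrier of 16.4 kcal/mol in electronic energy above the separated molecules at B3LYP-D3(BJ)/def2-SVP in the gas phase on path 1.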